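`C/[CH:9]=[S+:2]/[O-:5].FC(F)[C:1]1=[CH:8]CCCC1`

The ring in which the bonds change has five atoms, C9, S2 and O5 from one partner and C1 and C8 from the other, and the reaction as drawn is `C/[CH:9]=[S+:2]/[O-:5].FC(F)[C:1]1=[CH:8]CCCC1>>C[C@@H:9]1[S:2][O:5][C@@H:8]2CCCC[C@:1]12C(F)F`. The step drawn here, read from left to right, is a 1,3-dipolar cycloaddition of a sulfine (a thiocarbonyl oxide) to an alkene. The ring that holds the reacting double bond sits under the dipole's middle atom, and the group on that ring's reacting carbon points away from that atom.

The sulfine `C/[CH:9]=[S+:2]/[O-:5]` carries a methyl group and one hydrogen on C9, a formal positive charge on S2 and a formal negative charge on O5. The alkene `FC(F)[C:1]1=[CH:8]CCCC1` holds a six-membered ring. Its double bond joins C1, which bears the difluoromethyl group, to C8, which bears one hydrogen. The product `C[C@@H:9]1[S:2][O:5][C@@H:8]2CCCC[C@:1]12C(F)F` holds a five-membered ring and a six-membered ring that share two carbons. Those two shared carbons are C1 and C8. Two bonds form, C9-C1 and O5-C8. C1-C8 drops to a single bond, and C9-S2 drops to a single bond. In the product, S2 is joined to C9 and O5 alone, and O5 is joined to S2 and C8. C1 is bonded to four carbons: C9, C8, the carbon of the difluoromethyl group and a ring methylene. C8 is bonded to O5, C1, a ring methylene and its hydrogen. C9, C8 and C1 are stereocentres as drawn.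

What the drawings leave open is how the path runs between these structures. From here on, barriers are counted from the complex of the two partners; unless something else is named they are given in electronic energy, in the gas phase, at B3LYP-D3(BJ)/def2-SVP. Likewise, bond orders are Wiberg bond orders in the IAO basis. The path has a single stage.

How far apart do C9 and C1 stand, and O5 and C8, near the start? 2% into the stretch of the path in which the bonds change, the electronic energy at B3LYP-D3(BJ)/def2-SVP in the gas phase stands at 9.0 kcal/mol above the complex of the two partners; C9-C1 is 2.76 Å long (bond order 0.05), O5-C8 is 2.57 Å long (0.06).

Where does the transition state lie? The transition state comes at 48% of the stretch of the path in which the bonds change.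

How high is the climb to it? The calculation arrives at a barrier in electronic energy above the complex of the two partners at B3LYP-D3(BJ)/def2-SVP in the gas phase that comes to 20.0 kcal/mol. Beside it stands a barrier in electronic energy above the complex of the two partners at ωB97M-V/def2-TZVP//B3LYP-D3(BJ)/def2-SVP in the gas phase that comes to 28.1 kcal/mol.

How far have the two forming bonds come at the transition state? The two forming bonds have made 37% of their change in bond order at the transition state, on average: by that measure (under 40% early, over 60% late) it is early; where it lies on the way, in per cent of the stretch, is another measure.

The atoms to look at there are C9 and C1, with O5 and C8. 48% into the stretch of the path in which the bonds change, the electronic energy at B3LYP-D3(BJ)/def2-SVP in the gas phase stands at 20.0 kcal/mol above the complex of the two partners; C9-C1 is 2.25 Å long (bond order 0.38), O5-C8 is 2.14 Å long (0.34). The point at 48% of that stretch is not the path's end: its energy stands 52.2 kcal/mol above the minimum at the product end of the path. The step has a -32.2 kcal/mol reaction energy in electronic energy between the minima at the two ends of the path at B3LYP-D3(BJ)/def2-SVP in the gas phase. The def2-SVP basis is too small for the bonds of oxidised sulfur. This step's reaction energy is better taken from ωB97M-V/def2-TZVP, which on the same geometries gives -26.7 kcal/mol.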